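`[CH:4]#[N+:9][S-:6].O=C/[CH:5]=[CH:2]/c1ccco1`

The question asks which bonds change in this step, how its barrier differs between two kinds of calculation, and what to allow for on a next step of its class.

On the alkene, a formyl group sits on C5 and a furan ring sits on C2, while the other molecule has a single hydrogen on C4 and nothing beyond the terminal sulfur S6. The reaction as drawn is `[CH:4]#[N+:9][S-:6].O=C/[CH:5]=[CH:2]/c1ccco1>>O=C[C@H:5]1[S:6][N:9]=[CH:4][C@@H:2]1c1ccco1`. As drawn, from left to right, this step is a 1,3-dipolar cycloaddition of a nitrile sulfide to an alkene.

The nitrile sulfide `[CH:4]#[N+:9][S-:6]` is a chain of three heavy atoms. C4 carries its hydrogen and a triple bond to N9, N9 carries a formal positive charge, and S6, joined to N9 by a single bond, carries a formal negative charge. The alkene `O=C/[CH:5]=[CH:2]/c1ccco1` has its double bond between C5 and C2, drawn trans, with one hydrogen on each of these two carbons. The furan ring, made of four carbons and one oxygen, is joined to C2 through the carbon next to its oxygen.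

Two new bonds form: C4-C2 links the carbon end of the chain to the furan-bearing carbon, and S6-C5 links the sulfur end to the formyl-bearing carbon. C2-C5 drops to a single bond. C4-N9, triple as drawn in the reactant, is drawn double in the product `O=C[C@H:5]1[S:6][N:9]=[CH:4][C@@H:2]1c1ccco1`, and the drawing there has no formal charges. New in the product is a ring of five atoms, holding S6, N9, C4, C2 and C5. C5 now bears S6 and the formyl group, and C2 bears C4 and the furan ring, each with its hydrogen and each drawn as a stereocentre.

Barriers from the separated molecules, in electronic energy, in the gas phase, on geometries optimised at B3LYP-D3(BJ)/def2-SVP. The barrier of this step: 11.1 kcal/mol at B3LYP/def2-SVP; 3.0 kcal/mol at B3LYP-D3(BJ)/def2-SVP; the move, -8.1 kcal/mol. In its class, 453 steps computed alike, the same change comes to -9.6 kcal/mol in the median and to between -11.5 kcal/mol and -7.5 kcal/mol in eight of ten: this step lies inside that span. In eight of ten or more of these steps the class's median, added to the barrier at B3LYP/def2-SVP, gave the barrier at B3LYP-D3(BJ)/def2-SVP to within 2.1 kcal/mol: on a next step of the class computed alike allow for that much. For this step too the sum came within the allowance: 1.5 kcal/mol, 1.5 kcal/mol from its barrier at B3LYP-D3(BJ)/def2-SVP.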